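`C1COC([C:4](=[CH2:2])/[CH:6]=[CH:10]\[CH:3]=[CH:11]/[CH3:1])O1`

Let's start with what you can read straight off the drawing. C4 carries a dioxolane ring, and C4 sits next to C2, a methylene end. At the far end of the chain you find C1, a methyl group bonded to C11. Between C11 and C4 run C3, C10 and C6, so you are looking at a conjugated chain of seven carbons with three double bonds.

Here is the step: `C1COC([C:4](=[CH2:2])/[CH:6]=[CH:10]\[CH:3]=[CH:11]/[CH3:1])O1>>C1COC(/[C:4]([CH3:2])=[CH:6]/[CH:10]=[CH:3]\[CH:11]=[CH2:1])O1`.

The step drawn here, read from left to right, is a [1,7]-sigmatropic hydrogen shift.

What has to change? H1 moves from C1 to C2, so H1-C2 forms and H1-C1 breaks. In the drawing the double bonds slide along the chain: C1-C11, C3-C10 and C6-C4 each rise to a double bond, while C11-C3, C10-C6 and C4-C2 each drop to a single bond. The dioxolane ring stays as drawn on C4.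

What would you predict from that alone? The forecaster reasoned that two trienes with a comparable degree of substitution should lie close in energy. It concluded that the transition state should lie midway. The forecaster expected H1-C1 and H1-C2 to change hand in hand. It also expected a single event with no plateau along the way. For a shift across a flexible triene it guessed a barrier height too.

Now to the calculation, where barriers are counted from the minimum at the reactant end of the path; unless something else is named they are given in electronic energy, in the gas phase, at B3LYP-D3(BJ)/def2-SVP. Also, bond orders are Wiberg bond orders in the IAO basis and charges are IAO charges.

Look at H1 and the two carbons it stands between, C1 and C2. At 4% of the stretch of the path in which the bonds change the electronic energy at B3LYP-D3(BJ)/def2-SVP in the gas phase is 4.8 kcal/mol above the minimum at the reactant end of the path, with H1-C2 at 1.95 Å (bond order 0.06), H1-C1 at 1.11 Å (0.88).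

Where does the transition state lie? The transition state comes at 50% of the stretch of the path in which the bonds change. Look again at H1 there: at 50% of the stretch of the path in which the bonds change the electronic energy at B3LYP-D3(BJ)/def2-SVP in the gas phase is 16.4 kcal/mol above the minimum at the reactant end of the path, with H1-C2 at 1.37 Å (bond order 0.45), H1-C1 at 1.37 Å (0.46).

How does that position look by bond order? The blind forecast that the transition state would be central holds: the two forming and breaking bonds have made 49% of their change in bond order at the transition state, on average: by that measure (under 40% early, over 60% late) it is central; where it lies on the way, in per cent of the stretch, is another measure.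

H1-C1 and H1-C2 are about equally far along at the transition state. For each bond on its own, H1-C2 is half changed at 50% of the stretch of the path in which the bonds change, and H1-C1 is half changed at 49% of that stretch.

Do H1-C1 and H1-C2 change together or one after the other? The blind forecast that the two bonds would change together along the path is left without a verdict here.

And how many stages does the path have? The forecast that the path would run in one stage holds: along the path the bonds change in one stage.

How high is the climb? The calculation gives a barrier in electronic energy above the minimum at the reactant end of the path at ωB97M-V/def2-TZVP//B3LYP-D3(BJ)/def2-SVP in the gas phase that comes to 24.1 kcal/mol. Beside it stands a barrier in electronic energy above the minimum at the reactant end of the path at B3LYP-D3(BJ)/def2-SVP in the gas phase that comes to 16.4 kcal/mol. The blind forecast of 24.0 kcal/mol for the barrier in electronic energy above the minimum at the reactant end of the path at B3LYP-D3(BJ)/def2-SVP in the gas phase was 7.6 kcal/mol too high.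

At 50% of the stretch of the path in which the bonds change the path is not yet at its end: the energy there lies 16.9 kcal/mol above the minimum at the product end of the path. Overall, the step has a -0.5 kcal/mol reaction energy in electronic energy between the minima at the two ends of the path at B3LYP-D3(BJ)/def2-SVP in the gas phase.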